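The 2-furyl member: `c1coc([C:6]([O:7][CH2:3][CH:4]=[CH2:8])=[S:1])c1>>c1coc([C:6](=[O:7])[S:1][CH2:8][CH:4]=[CH2:3])c1`. The isopropyl member: `CC(C)[C:6]([O:7][CH2:3][CH:4]=[CH2:8])=[S:1]>>CC(C)[C:6](=[O:7])[S:1][CH2:8][CH:4]=[CH2:3]`.

Read from left to right, both reactions drawn here are of one class: each is a [3,3] rearrangement of an O-allylic thiono compound to the S-allylic thiolo compound, drawn as one step.

The core is identical in the two reactions, labels included. C6 carries S1 by a double bond and O7 by a single bond, and O7 carries an allyl chain running C3, C4, C8, with C3 as the methylene on oxygen and C8 as the terminal methylene of the alkene. In both reactions S1-C8 forms and O7-C3 breaks. C6-O7 rises to a double bond and S1-C6 drops to a single bond; along the chain, C3-C4 rises to a double bond and C4-C8 drops to a single bond.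

Keep this straight: only the group on C6 is changed. In the 2-furyl member it is a furan ring, five-membered with one ring oxygen, joined to C6 through the ring carbon next to that oxygen. In the isopropyl member it is a saturated branch, a methine carbon bearing two methyl groups, joined to C6 through that methine carbon. C6 itself neither forms nor breaks a bond; its neighbours S1 and O7 do. The products keep their group on C6 and have the allyl chain on S1, attached through C8.

A gap is called only where it is larger than 1.0 kcal/mol; electronic energy and the level B3LYP-D3(BJ)/def2-SVP apply to every barrier here; the zero of both barriers is the reactant at its lowest located minimum; each structure is the one optimised in the gas phase, with the solvent model added by a single-point calculation.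

The 2-furyl member's barrier stands at 28.9 kcal/mol and the isopropyl member's at 27.6 kcal/mol in the gas phase, a gap of 1.3 kcal/mol with the isopropyl member as the lower.

For the 2-furyl member the barrier in a conductor-like polarizable continuum model of toluene is 28.1 kcal/mol, for the isopropyl member it is 27.0 kcal/mol: the two lie 1.1 kcal/mol apart, and the isopropyl member has the lower barrier.

The change from the gas phase to the conductor-like model of toluene moves the 2-furyl member's barrier by -0.8 kcal/mol and the isopropyl member's by -0.6 kcal/mol; the isopropyl member's barrier less the 2-furyl member's makes a gap of -1.3 kcal/mol before the change and of -1.1 kcal/mol after, a move of 0.2 kcal/mol.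

Among 143 counted pairs that 121 reactions of the class form, a single barrier moves by a median of 0.9 kcal/mol, the gap of a pair by a median of 0.3 kcal/mol, signs left aside; eight of ten gaps stay within 0.7 kcal/mol; the order that is called in the gas phase, in 79 pairs, stands in the conductor-like model of toluene in 72, is turned round in none and is too close to call in 7; the count takes in this pair too.

Should a further pair of this class come up, the gap in the conductor-like model of toluene is usually found within 0.7 kcal/mol of the gap in the gas phase; a single barrier is another matter: its median move, 0.9 kcal/mol, is at least twice the gap's, 0.3 kcal/mol; these numbers are on the change of medium alone, not on how true the continuum model is.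

Worked on this pair: a move of 0.2 kcal/mol, within the allowance of 0.7 kcal/mol; the pair's order holds: the isopropyl member has the lower barrier in the gas phase and in the conductor-like model of toluene.

How often such an estimate holds was counted on some computed cases of the class; for further cases it may hold less often.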